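`C=C/[CH:5]=[N+:3](/C)[O-:4].FC[C:6]#[CH:2]>>C=C[C@@H:5]1[N:3](C)[O:4][CH:2]=[C:6]1CF`

`C=C/[CH:5]=[N+:3](/C)[O-:4].FC(F)C[C:6]#[CH:2]>>C=C[C@H:5]1[N:3](C)[O:4][CH:2]=[C:6]1CC(F)F`

The two reactions drawn here belong to one class: read from left to right, each is a 1,3-dipolar cycloaddition of a nitrone to an alkyne.

The two reactions differ at one place: the fluoro member has a fluorine atom on the methylene carbon of its alkyne, and the difluoromethyl member has a difluoromethyl group on that same methylene carbon. This methylene carbon is bonded to C6, an atom that acquires a new bond, so the changed group stands off the reacting atoms, separated from C6 by the methylene carbon. The alkyne is terminal in both members: C2 bears a hydrogen atom, and C6 bears the side chain. The other partner is the same nitrone in both members. Its N3 bears a methyl group and a formal positive charge, its O4 bears a formal negative charge, and its C5 bears a vinyl group and is double-bonded to N3. Two bonds form in each reaction, C5-C6 and O4-C2, and none breaks as drawn. C5-N3 is drawn double in the nitrone and single in the product; C6-C2 is drawn triple in the alkyne and double in the product. Each product is a neutral five-membered ring of C5, N3, O4, C2 and C6, with the vinyl group on C5, the methyl group on N3 and the side chain on C6.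

Both members' barriers are counted from the separated molecules; which barrier is the lower is said only for gaps over 1.0 kcal/mol; electronic energy and the gas phase apply to every barrier here; both levels use one set of geometries, optimised at B3LYP-D3(BJ)/def2-SVP.

At B3LYP/def2-SVP the barrier is 14.6 kcal/mol for the fluoro member and 17.4 kcal/mol for the difluoromethyl member: the fluoro member has the lower barrier, by 2.8 kcal/mol.

For the fluoro member the barrier at B3LYP-D3(BJ)/def2-SVP is 6.9 kcal/mol, for the difluoromethyl member it is 8.8 kcal/mol, a gap of 1.9 kcal/mol with the fluoro member as the lower.

Set against B3LYP/def2-SVP, B3LYP-D3(BJ)/def2-SVP moves the fluoro member's barrier by -7.7 kcal/mol and the difluoromethyl member's by -8.6 kcal/mol; the difluoromethyl member's barrier less the fluoro member's makes a gap of +2.8 kcal/mol before the change and of +1.9 kcal/mol after, a move of 0.9 kcal/mol.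

Across 334 counted pairs of 339 reactions in this class, a single barrier moves by a median of 7.4 kcal/mol, the gap of a pair by a median of 0.6 kcal/mol, signs left aside; eight of ten gaps stay within 1.1 kcal/mol; among the 221 pairs with a called gap at B3LYP/def2-SVP the order is the same at B3LYP-D3(BJ)/def2-SVP for 190, the other way round for 2 and too close to call for 29; the count takes in this pair too.

If a further pair of this class is in question, carry the gap over from B3LYP/def2-SVP to B3LYP-D3(BJ)/def2-SVP unchanged and allow 1.1 kcal/mol, which covers eight cases of ten; a single barrier is another matter: its median move, 7.4 kcal/mol, is at least twice the gap's, 0.6 kcal/mol; these numbers are on the change of level alone, not on how true either level is.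

This pair's gap moves by 0.9 kcal/mol, within the allowance of 1.1 kcal/mol; the fluoro member has the lower barrier at B3LYP/def2-SVP and at B3LYP-D3(BJ)/def2-SVP alike: the order holds.

How often such an estimate holds was counted on some computed cases of the class; for further cases it may hold less often.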